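Question: given `C[C:3](C)=[C:8]=O.C[C:6]1=[CH:9]C1>>C[C:3]1(C)[C:8](=O)[C@@H:9]2C[C@:6]12C`, which bonds change between which labelled atoms, and what is new in the product?

In `C[C:3](C)=[C:8]=O`, C3 carries two methyl groups and is doubly bonded to C8, and C8 carries a doubly bonded oxygen on its other side. In `C[C:6]1=[CH:9]C1`, C6 carries one methyl group, C9 carries one hydrogen, a double bond joins C6 to C9, and a methylene group bridges the same two atoms to close a three-membered ring. As drawn, from left to right, this step is a [2+2] cycloaddition of a ketene with an alkene to a cyclobutanone.

The ketene contributes its C3-C8 double bond, and the alkene contributes the C9-C6 double bond inside its ring. The carbon-oxygen double bond on C8 stands in both the ketene and the product as drawn, and the methylene group stays attached to C6 and C9. Two bonds form between the molecules. C3-C6 forms, joining the ketene carbon with the two methyl groups to the ring carbon with the methyl group. C8-C9 forms, joining the ketene carbon with the oxygen to the ring carbon with the hydrogen. In the same step, C3-C8 drops to a single bond, and C9-C6 drops to a single bond.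

The product has a new four-membered ring of C3, C8, C9 and C6, fused to the three-membered ring through the C9-C6 bond. C3 now bears two methyl groups and two ring carbons, C6 bears a methyl group and three ring carbons, C8 is a ketone carbon, and C9 bears hydrogen and three ring carbons.

In this class two molecules meet at the saddle point; level, geometries and harmonic frequencies: B3LYP-D3(BJ)/def2-SVP, gas phase; both barriers count from the separated molecules. The energy that vibrations keep at absolute zero, the zero-point energy, differs between starting point and saddle point: that difference is added. This reaction's barrier: 11.8 kcal/mol in electronic energy, 12.5 kcal/mol with zero-point energy; the correction is +0.7 kcal/mol. Over 86 counted reactions of the class: a median of +1.4 kcal/mol, +0.9 kcal/mol to +1.9 kcal/mol for four in five. For a further reaction of the class: its electronic barrier plus 1.4 kcal/mol, margin 0.5 kcal/mol: enough in at least four of five counted reactions. Here: 13.2 kcal/mol by the sum, 12.5 kcal/mol by the calculation: 0.7 kcal/mol apart, outside the margin.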